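On the labelled atoms of `C[c:4]1nc[cH:1][n:7][n:8]1.[CH:6]#[CH:3]>>C[c:4]1nc[cH:1][cH:3][cH:6]1.[N:7]#[N:8]`, the bonds to make are C4-C6 and C1-C3, and the bonds to break are C4-N8 and N7-C1. As drawn, from left to right, this step is a Diels-Alder reaction of a triazine or pyridazine with an alkyne in which dinitrogen leaves in the same kinetic step. From the saddle point the path followed at this level leads down to the aromatic ring and dinitrogen and passes the bicyclic adduct's geometry without stopping at a minimum. The ring of `C[c:4]1nc[cH:1][n:7][n:8]1` is a triazine of six atoms: N8 and N7 are neighbours, C4 bears the methyl group and lies between N8 and the third ring nitrogen, and C1 bears one hydrogen and lies between N7 and a ring carbon with its own hydrogen. The alkyne `[CH:6]#[CH:3]` is acetylene, with one hydrogen on each of C6 and C3. N8 and N7 leave the ring as `[N:7]#[N:8]`, a triple-bonded pair. New in `C[c:4]1[cH:6][cH:3][cH:1]cn1` is a pyridine ring, in which C6 and C3 stand where N8 and N7 stood; C4 bears the methyl group, and C6, C3 and C1 each bear one hydrogen. One level throughout, B3LYP-D3(BJ)/def2-SVP, gas phase, geometries and harmonic frequencies included; in this class two molecules meet at the saddle point; each barrier is taken from the separated molecules. Zero-point energy is what a molecule's vibrations keep at absolute zero; a barrier takes in its change from starting point to saddle point. For this step the calculation gives 20.4 kcal/mol in electronic energy and 21.6 kcal/mol with zero-point energy: its correction is +1.2 kcal/mol. Over 40 counted steps of the class: a median correction of +0.7 kcal/mol, +0.4 kcal/mol to +1.1 kcal/mol for four in five; this step's correction lies over that range. The rule to carry over: electronic barrier plus 0.7 kcal/mol gives the barrier with zero-point energy, within 0.4 kcal/mol for at least four in five counted steps. On this step the rule predicts 21.1 kcal/mol, the calculation finds 21.6 kcal/mol, 0.5 kcal/mol away, outside the margin.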